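The starting ether, `Fc1cc(F)cc([C:9]([CH2:1][O:3][CH:8]=[CH2:4])=[CH2:5])c1`, can be read as two three-atom pieces joined through oxygen. On one side O3 carries a vinyl group, C8 with its terminal methylene C4. On the other side O3 is bonded to the methylene C1, which is attached to C9. C9 is also bonded to the terminal methylene C5 and bears the difluorophenyl ring, with the two fluorine atoms in the positions meta to the point of attachment. The aryl group thus sits on the middle carbon of the allyl piece and on neither of its ends, and both C4 and C5 carry only hydrogen atoms.

The reaction as drawn is `Fc1cc(F)cc([C:9]([CH2:1][O:3][CH:8]=[CH2:4])=[CH2:5])c1>>Fc1cc(F)cc([C:9](=[CH2:1])[CH2:5][CH2:4][CH:8]=[O:3])c1`. C4-C5 forms and O3-C1 breaks. C8-O3 rises to a double bond and C1-C9 rises to a double bond, while C4-C8 drops to a single bond and C9-C5 drops to a single bond. The product is the aldehyde `C=C(CCC=O)c1cc(F)cc(F)c1`. The reacting atoms form a ring of six atoms at the transition state, and the fork lies in the shape of that ring: one path goes through a chair, the other through a boat. The bonds that change and the product are identical in both.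

From the structures alone, the forecaster reasoned that a chair would stagger the partial bonds and would avoid eclipsing of the two three-atom fragments. The boat was expected to suffer from such eclipsing and from a repulsion between the interior atoms that would face each other across the ring. The forecaster argued that an aryl group on the middle carbon would act mainly through conjugation and would stabilise either shape to a like degree. With nothing on the termini to add a further penalty, the forecaster expected that the chair path would have the lower barrier, and that the margin would be clear though smaller than in heavily substituted cases.

A word on conventions: what follows is electronic energy at ωB97M-V/def2-TZVP on geometries from B3LYP-D3(BJ)/def2-SVP in the gas phase wherever nothing else is named, with each barrier counted from the reactant at its lowest located minimum. On the ordering of the two barriers, the blind forecast that the chair path would have the lower barrier holds: the barrier in electronic energy above the reactant at its lowest located minimum at ωB97M-V/def2-TZVP//B3LYP-D3(BJ)/def2-SVP in the gas phase on the chair path, 32.0 kcal/mol, is lower than that on the boat path, 35.5 kcal/mol. The blind forecast of 4.0 kcal/mol for the gap by which the chair path would lie below the other, both barriers taken in electronic energy above the reactant at its lowest located minimum at ωB97M-V/def2-TZVP//B3LYP-D3(BJ)/def2-SVP in the gas phase, came out 0.5 kcal/mol too large, which counts as a hit.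

Each path can now be followed to its saddle point. The optimised chair structure has C4-C5 at 2.28 Å and O3-C1 at 1.86 Å at the chair transition state. In the boat one finds C4-C5 at 2.36 Å and O3-C1 at 1.91 Å at the boat transition state. From the common zero, the barrier in electronic energy above the reactant at its lowest located minimum at ωB97M-V/def2-TZVP//B3LYP-D3(BJ)/def2-SVP in the gas phase of the boat path lies 3.5 kcal/mol above that of the chair path. On these numbers the chair path is favoured over the boat path, of the paths computed. As both paths end in one aldehyde, the energy of reaction gives no contrast between them: the reaction energy in electronic energy between the separate, relaxed molecules of the two sides at ωB97M-V/def2-TZVP//B3LYP-D3(BJ)/def2-SVP in the gas phase on the chair path, -18.5 kcal/mol, and that on the boat path, -18.5 kcal/mol, are about the same.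

What sets the two transition states apart? Regarding position along the path, the transition state is central in both paths. For the electronic description, bond orders are Wiberg bond orders in the IAO basis and charges are IAO charges, at B3LYP-D3(BJ)/def2-SVP. In the boat, O3-C1 is further along than C4-C5 at the boat transition state. Among the atoms of the ring, the two paths are about the same in the charge on O3, the charge on C1 and the charge on C5, all at the transition state. The vinyl terminus is the one atom with a contrast, in that the charge on C4 at the chair transition state, -0.31 e, is more positive than that at the boat transition state, -0.34 e. The breaking bond differs as well: O3-C1 at the boat transition state, 1.91 Å, is longer than that bond at the chair transition state, 1.86 Å. The geometry's own level allows a check on the ordering, and there the barrier in electronic energy above the reactant at its lowest located minimum at B3LYP-D3(BJ)/def2-SVP in the gas phase on the boat path, 30.6 kcal/mol, is higher than that on the chair path, 27.9 kcal/mol.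

And the length of the forming bond at the transition state?

In this pair the lower barrier in electronic energy above the reactant at its lowest located minimum at ωB97M-V/def2-TZVP//B3LYP-D3(BJ)/def2-SVP in the gas phase goes with the shorter C4-C5 distance at the transition state.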